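`F[C:9]F.C[C:3](C)=[CH:8]Cl`

Two fluorine atoms sit on C9, and C9 carries nothing else. Two methyl groups sit on C3. A chlorine atom and a hydrogen sit on C8, and C3 and C8 share the double bond. I write the whole change down: `F[C:9]F.C[C:3](C)=[CH:8]Cl>>C[C:3]1(C)[C:9](F)(F)[C@@H:8]1Cl`. Now I read off the bonds. C9-C3 forms. C9-C8 forms. C3-C8 drops to a single bond. The drawn product has a three-membered ring. As drawn, from left to right, this step is an addition of a singlet carbene to an alkene (cyclopropanation).

From the structures one would expect a bond from C9 to C8 to leave positive character on C3. The forecaster reasoned that the two methyl groups would stabilize that charge. A bond from C9 to C3 would leave positive character on C8 beside the chlorine, and the forecaster judged that less favorable. It expected C9-C8 to form before C9-C3. It pictured C9-C3 closing as the carbene rotated into place. The forecaster argued that the fluorine lone pairs would donate into the empty orbital of C9 and would give a real barrier. The forecaster reasoned that the step would be strongly exothermic, so it expected an early transition state with long forming bonds. It expected one stage through one transition state, with no separate intermediate.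

Now I turn to the calculation. Barriers are counted from the complex of the two partners; unless something else is named they are given in electronic energy, in the gas phase, at B3LYP-D3(BJ)/def2-SVP. By bond order is meant the Wiberg bond order in the IAO basis. I watch C9 and its two partners, C3 and C8. At 4% of the stretch of the path in which the bonds change the electronic energy at B3LYP-D3(BJ)/def2-SVP in the gas phase is 2.0 kcal/mol above the complex of the two partners, with C9-C3 at 2.87 Å (bond order 0.07), C9-C8 at 2.56 Å (0.10). I note both distances at C9 and move on.

Where does the transition state lie? The transition state lies at 40% of the stretch of the path in which the bonds change. The blind forecast that the transition state would be early does not hold: the two forming bonds have made 41% of their change in bond order at the transition state, on average: by that measure (under 40% early, over 60% late) it is central; where it lies on the way, in per cent of the stretch, is another measure.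

How high is it? The calculation gives a barrier of 13.0 kcal/mol in electronic energy above the complex of the two partners at ωB97M-V/def2-TZVP//B3LYP-D3(BJ)/def2-SVP in the gas phase. Beside that barrier stands a barrier of 7.3 kcal/mol in electronic energy above the complex of the two partners at B3LYP-D3(BJ)/def2-SVP in the gas phase. The blind forecast of 8.0 kcal/mol for the barrier in electronic energy above the complex of the two partners at B3LYP-D3(BJ)/def2-SVP in the gas phase was 0.7 kcal/mol too high, which counts as a hit.

Do C9-C8 and C9-C3 change together or one after the other? The blind forecast that C9-C8 would change before C9-C3 along the path has the numbers leaning in its favor: they put C9-C8 ahead, though not by enough on every measure for a firm call. C9-C8 is further along than C9-C3 at the transition state. I check each bond in turn. C9-C8 reaches half of its change at 41% of the stretch of the path in which the bonds change. C9-C3 reaches half of its change at 53% of that stretch. On the shape of the path, the blind forecast that the path would run in one stage holds: along the path the bonds change in one stage.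

I go back to C9, C3 and C8 once more. At 74% of the stretch of the path in which the bonds change the electronic energy at B3LYP-D3(BJ)/def2-SVP in the gas phase is 1.4 kcal/mol below the complex of the two partners, with C9-C3 at 2.15 Å (bond order 0.60), C9-C8 at 1.49 Å (0.97). At 74% of that stretch the path is not yet at its end: the energy there lies 44.3 kcal/mol above the minimum at the product end of the path. The calculation finds a reaction energy in electronic energy between the minima at the two ends of the path at B3LYP-D3(BJ)/def2-SVP in the gas phase that comes to -45.7 kcal/mol.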